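On the alkene `C[C:8]([N+](=O)[O-])=[CH2:2]`, C8 carries a methyl group and a nitro group, and C2 is a bare methylene end. On the azide `Clc1cccc([N:3]=[N+:9]=[N-:6])c1`, N3 carries the meta-chlorophenyl ring, and N6 is the open end of the nitrogen chain. The whole step is drawn as `Clc1cccc([N:3]=[N+:9]=[N-:6])c1.C[C:8]([N+](=O)[O-])=[CH2:2]>>C[C@@:8]1([N+](=O)[O-])[N:6]=[N:9][N:3](c2cccc(Cl)c2)[CH2:2]1`. The step drawn here, read from left to right, is a 1,3-dipolar cycloaddition of an azide to an alkene. Two bonds form, N3-C2 and N6-C8, and C2-C8 and N3-N9 each drop to a single bond. The product holds a ring of five atoms, with the methyl and nitro groups both on C8, next to N6 and C2.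

From these structures one would expect the nitro group on C8 to trim the barrier of the step. The forecaster reasoned that the methyl group on the same carbon should give part of that back. The chlorophenyl ring on N3 was thought to have only a small effect on the barrier. The forecaster reasoned that pi bonds turning into sigma bonds should make the step strongly exothermic. It expected the azide's lost conjugation with its aryl ring to cost part of that, and it expected the quaternary carbon at C8 to cost some more.

Before any number goes down, the ground rules matter. The level is ωB97M-V/def2-TZVP//B3LYP-D3(BJ)/def2-SVP in the gas phase and the energies are given in electronic energy, unless something else is named; a barrier is counted from the separated molecules. On that footing the calculation arrives at a barrier in electronic energy above the separated molecules at ωB97M-V/def2-TZVP//B3LYP-D3(BJ)/def2-SVP in the gas phase that comes to 17.4 kcal/mol. For the height of this climb, the blind forecast of 17.0 kcal/mol for the barrier in electronic energy above the separated molecules at ωB97M-V/def2-TZVP//B3LYP-D3(BJ)/def2-SVP in the gas phase came out 0.4 kcal/mol too low, which counts as a hit.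

The same saddle point can be quoted in several kinds of energy, and each is a correct number for its own purpose. The first stop along that line shows a barrier in electronic energy with zero-point energy above the separated molecules at ωB97M-V/def2-TZVP//B3LYP-D3(BJ)/def2-SVP in the gas phase that comes to 18.4 kcal/mol. The enthalpy of activation is the heat that must go in to bring the partners to the saddle point at constant pressure. The calculation then reports a barrier in enthalpy above the separated molecules at ωB97M-V/def2-TZVP//B3LYP-D3(BJ)/def2-SVP in the gas phase that comes to 18.0 kcal/mol. The free-energy side opens with a barrier in free energy (harmonic, 1 atm) above the separated molecules at ωB97M-V/def2-TZVP//B3LYP-D3(BJ)/def2-SVP in the gas phase that comes to 30.7 kcal/mol. Another treatment of the low modes brings a barrier in free energy (low modes after Grimme, 1 atm) above the separated molecules at ωB97M-V/def2-TZVP//B3LYP-D3(BJ)/def2-SVP in the gas phase that comes to 32.0 kcal/mol. Back with the harmonic modes, the other standard state brings a barrier in free energy (harmonic, 1 M) above the separated molecules at ωB97M-V/def2-TZVP//B3LYP-D3(BJ)/def2-SVP in the gas phase that comes to 28.8 kcal/mol. With both choices in place, the step shows a barrier in free energy (low modes after Grimme, 1 M) above the separated molecules at ωB97M-V/def2-TZVP//B3LYP-D3(BJ)/def2-SVP in the gas phase that comes to 30.1 kcal/mol.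

So far every count has begun at the separated molecules. The two partners can also meet in a complex at the reactant end of the path, and a chemist may start the count there. From that zero the step shows a barrier in electronic energy above the complex of the two partners at ωB97M-V/def2-TZVP//B3LYP-D3(BJ)/def2-SVP in the gas phase that comes to 22.1 kcal/mol. The free-energy figure from the same complex is a barrier in free energy (low modes after Grimme, 1 M) above the complex of the two partners at ωB97M-V/def2-TZVP//B3LYP-D3(BJ)/def2-SVP in the gas phase that comes to 23.4 kcal/mol.

Where the step leads is the last question. The path ends on a -24.9 kcal/mol reaction energy in electronic energy between the minima at the two ends of the path at ωB97M-V/def2-TZVP//B3LYP-D3(BJ)/def2-SVP in the gas phase. It also shows a -19.0 kcal/mol reaction energy in electronic energy between the minima at the two ends of the path at B3LYP-D3(BJ)/def2-SVP in the gas phase. The step carries a -29.7 kcal/mol reaction energy in electronic energy between the separate, relaxed molecules of the two sides at ωB97M-V/def2-TZVP//B3LYP-D3(BJ)/def2-SVP in the gas phase. The blind forecast of -27.0 kcal/mol for the reaction energy in electronic energy between the separate, relaxed molecules of the two sides at ωB97M-V/def2-TZVP//B3LYP-D3(BJ)/def2-SVP in the gas phase came out 2.7 kcal/mol too high.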